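A: In `C[Si](C)(C)C[C:2]1=[CH:8][C@H:3]2O[C@@H:9]1[CH:5]=[CH:1]2>>C[Si](C)(C)C[C:2]#[CH:8].o1[cH:3][cH:1][cH:5][cH:9]1` the bonds to break are C3-C8 and C9-C2, and no new bond forms between atoms that were apart.

B: What do those two cuts leave behind?

A: Read the reactant as drawn. C2 and C8 are the carbons of one double bond, C2 bearing the trimethylsilylmethyl group and C8 a hydrogen. C3 and C9 are the bridgehead carbons, each bonded to the bridging oxygen, and C1 and C5 are the carbons of the other double bond.

B: So the six-membered carbon ring runs C2, C8, C3, C1, C5, C9, with the oxygen spanning C3 and C9.

A: Yes. Cut C3-C8 and C9-C2 and the two-carbon unit C2-C8 leaves. What stays is the five-membered ring of the oxygen, C3, C1, C5 and C9.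

B: C2 and C8 each lose a neighbour, so C2-C8 rises to a triple bond. C3 and C9 each lose one too, so what happens in the ring that stays?

A: C3-C1 rises to a double bond, and C5-C9 rises to a double bond.

B: And C1-C5, a double bond in the reactant?

A: C1-C5 drops to a single bond, and the ring is furan. The other fragment is the alkyne, with the side chain on C2 and C8 as its terminal carbon.

B: All six bonds that change lie in that carbon ring. Read backwards, the arrow is furan adding across the triple bond of the alkyne. How high is the saddle point between the two ends?

A: No structure was relaxed in a solvent: each number there rests on single points at the gas-phase geometries and is set against the gas phase; energies are electronic, at B3LYP-D3(BJ)/def2-SVP, the barrier counted from the minimum at the reactant end of the path; 0.5 kcal/mol or less counts as about the same.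

B: And the cost of parting C3-C8 and C9-C2?

A: The calculation finds a barrier of 35.4 kcal/mol in the gas phase for this step.

B: The silicon and its methylene carbon stand outside the bonds that change.

A: The conductor-like model raises the barrier by 0.6 kcal/mol in acetonitrile and raises it by 0.3 kcal/mol in toluene: the second counts as about the same as in the gas phase.

B: Both carbon-oxygen bonds of the bridge stay intact, at C3 and at C9.

A: SMD raises the barrier by 0.9 kcal/mol in acetonitrile and raises it by 1.1 kcal/mol in toluene.

B: C8 keeps its hydrogen and C2 its side chain on both sides of the arrow.

A: For toluene SMD leaves the barrier 0.8 kcal/mol above the conductor-like model's, the larger of the two gaps between the models.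

B: The charges are IAO charges.

A: The labelled atoms are the six ring carbons C1, C2, C3, C5, C8 and C9, and at them C3-C8 and C9-C2 break, C3-C1 and C5-C9 rise to double bonds, C2-C8 rises to a triple bond and C1-C5 drops to a single bond.

B: The labelled atoms bear about as much charge, whatever its sign, at the transition state as at the reactant end of the path.

A: Of every 100 steps computed alike whose labelled atoms bear about as much charge, signs aside, at the transition state, acetonitrile in the conductor-like model lowers the barrier in 48, leaves it about the same in 35 and raises it in 17: this step is one of the 17 with the higher barrier; in SMD acetonitrile raises this step's barrier.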